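`COCc1ccc([N:8]2[CH2:6][C:4]2(C#N)C#N)cc1`

Two cyano groups sit on C4, a para-substituted benzene ring sits on N8, and C6 bears two hydrogens in `COCc1ccc([N:8]2[CH2:6][C:4]2(C#N)C#N)cc1>>COCc1ccc([N+:8](=[CH2:6])[C-:4](C#N)C#N)cc1`. As drawn, from left to right, this step is a ring opening of an aziridine to an azomethine ylide. The reactant is a three-membered ring of N8, C6 and C4, so each of these atoms is bonded to the other two. C4 has four bonds: to N8, to C6 and to the carbon of each cyano group. C6 is bonded to N8, to C4 and to its two hydrogens. N8 has three bonds, to C6, to C4 and to one carbon of the benzene ring, and carries no formal charge. Opposite that carbon, at the para position of the ring, stands a methoxymethyl group: a methylene carbon joined to the ring and to an oxygen that bears a methyl group. This group and the two cyano groups are drawn unchanged on both sides of the arrow. Only one molecule takes part, and reactant and product are isomers. One bond breaks, C4-C6, the ring bond between the two carbons. N8-C6 rises to a double bond. N8 keeps its single bond to C4, and C6 keeps both hydrogens. New in the product is an open chain of C6, N8 and C4, with a formal positive charge on N8 and a formal negative charge on C4.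

Electronic energies in the gas phase, barriers from the reactant at its lowest located minimum; both levels on geometries from B3LYP-D3(BJ)/def2-SVP. 24.3 kcal/mol at B3LYP-D3(BJ)/def2-SVP, 32.3 kcal/mol at ωB97M-V/def2-TZVP: this step's barrier moves by +8.0 kcal/mol between the two. The class's own record, 57 steps computed alike: a median move of +8.1 kcal/mol, eight of ten from +7.3 kcal/mol to +8.3 kcal/mol: this step lies inside that span. Add the class's median to a barrier at B3LYP-D3(BJ)/def2-SVP: in eight of ten or more of these steps the sum lay within 0.8 kcal/mol of the barrier at ωB97M-V/def2-TZVP; on a next step of the class allow for as much. For this step the sum is 32.4 kcal/mol and the barrier at ωB97M-V/def2-TZVP 32.3 kcal/mol: 0.1 kcal/mol apart, within the allowance.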